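Let us begin with what the forecaster could see: two structures on the board and the bonds that change. It saw no energy, no length and no bond order from the calculation.

We write the step across the top of the board: `COC(=O)[C:4]#[N+:1][N-:5]C.C/[CH:3]=[CH:2]\OC(F)(F)F>>COC(=O)[C:4]1=[N:1][N:5](C)[C@H:3](C)[C@@H:2]1OC(F)(F)F`. As drawn, from left to right, this step is a 1,3-dipolar cycloaddition of a nitrile imine to an alkene. Partner A is `C[N-:5][N+:1]#[C:4]C(=O)OC`, which bears N1, C4 and N5, and partner B is `C/[CH:3]=[CH:2]\OC(F)(F)F`, which bears C2 and C3.

Let us read the drawing together. In partner A, C4 carries the ester group, N1 stands between C4 and N5, and N5 carries a methyl group. In partner B, C2 carries the oxygen of the trifluoromethoxy group and C3 carries a methyl group. Two bonds form, C4-C2 and N5-C3. C2-C3 drops to a single bond, and C4-N1 drops from a triple to a double bond. The product holds a ring of five atoms.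

The forecaster reasoned that the ester group on C4 would draw electrons from the dipole and lower its empty orbital. It expected C4 to be the electrophilic end and N5, with its methyl group, the more nucleophilic one. The forecaster thought the trifluoromethyl group would pull on the oxygen and leave C3 the richer alkene carbon and C2 the poorer one. The forecaster judged that joining C4 to C2 and N5 to C3 would be the less matched pairing, and it expected a barrier raised by that mismatch. It thought the loss of motion on tightening into the ring would add to that barrier. For the geometry, the forecaster expected the dipole carbon to lead, since it pictured the larger empty lobe on C4. It expected N5-C3 to stay the longer of the two. The forecaster concluded that the transition state would be central.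

We turn now to the calculation and take the saddle point first. Along the path the bonds change in one stage. The saddle point carries a single imaginary frequency of 335i cm-1. Of the stretching of the two forming bonds in the imaginary mode, C4-C2 makes up 73%, and of the stretching of the two forming bonds in the imaginary mode, N5-C3 makes up 27%.

Now we put the ruler on the forming bonds. The optimised structure has C4-C2 measuring 2.25 Å at the transition state. The forecast of 2.15 Å for C4-C2 is 0.10 Å shorter than the calculated value and counts as a hit. At the nitrogen terminus we find N5-C3 measuring 2.52 Å. The forecast of 2.40 Å for N5-C3 is 0.12 Å shorter than the calculated value and counts as a hit. The finished ring has C4-C2 measuring 1.51 Å at the product end of the path and N5-C3 measuring 1.47 Å.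

By bond order is meant the Wiberg bond order in the IAO basis, by charge the IAO charge, at B3LYP-D3(BJ)/def2-SVP. With that settled, the saddle point has C4-C2 with a bond order of 0.25 at the transition state and N5-C3 with a bond order of 0.18. Among the bonds of the partners themselves we read C4-N1 with a bond order of 2.00, C2-C3 with a bond order of 1.65 and N5-N1 with a bond order of 1.51. How far have the two forming bonds travelled? C4-C2 has covered 25% of the way to its product bond order, and N5-C3 has covered 19% of the way to its product bond order. The two forming bonds have made 22% of their change in bond order on average. As for the place of the saddle point on the path, the blind forecast that the transition state would be central does not hold: the transition state is early.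

We glance at the frontier orbitals of the two partners, where the gap from the HOMO of partner A to the LUMO of partner B at B3LYP-D3(BJ)/def2-SVP, 6.7 eV, is larger than the gap from the HOMO of partner B to the LUMO of partner A at B3LYP-D3(BJ)/def2-SVP, 5.8 eV.

Now the energies, and a word on how we count them. What follows is free energy (harmonic, 1 M) at ωB97M-V/def2-TZVP on geometries from B3LYP-D3(BJ)/def2-SVP in the gas phase, with each barrier counted from the complex of the two partners, wherever nothing else is named. What does it cost to bend the partners into shape? The electronic distortion energy of partner B at B3LYP-D3(BJ)/def2-SVP in the gas phase, 5.0 kcal/mol, is smaller than that of partner A, 12.3 kcal/mol. Against that cost stands an electronic interaction energy of -13.8 kcal/mol between the two distorted partners at the transition state at B3LYP-D3(BJ)/def2-SVP in the gas phase. The 12.3 kcal/mol of electronic energy to distort partner A, the 5.0 kcal/mol of electronic energy to distort partner B and the electronic interaction energy of -13.8 kcal/mol between them add up to the barrier of 3.5 kcal/mol in electronic energy above the separated molecules at B3LYP-D3(BJ)/def2-SVP in the gas phase. Over the whole step, the calculation gives a -56.6 kcal/mol reaction energy between the minima at the two ends of the path, in free energy (harmonic, 1 M) at ωB97M-V/def2-TZVP//B3LYP-D3(BJ)/def2-SVP in the gas phase.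

One height remains to write down. The board now takes a 16.6 kcal/mol barrier above the complex of the two partners, in free energy (harmonic, 1 M) at ωB97M-V/def2-TZVP//B3LYP-D3(BJ)/def2-SVP in the gas phase. The blind forecast of 20.0 kcal/mol for the barrier in free energy (harmonic, 1 M) above the complex of the two partners at ωB97M-V/def2-TZVP//B3LYP-D3(BJ)/def2-SVP in the gas phase lies 3.4 kcal/mol over the calculated value.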